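How far does the barrier of this step differ from level to level?

The bonds to be made in `O=C/[C:5](=[CH:2]\COC[CH:3]=[CH2:1])[CH:4]=[CH2:9]>>O=C[C:5]1=[CH:4][CH2:9][CH2:1][C@H:3]2COC[C@@H:2]21` are C2-C3 and C9-C1, and no bond breaks outright. C2-C5, C4-C9 and C3-C1 each drop to a single bond, and C5-C4 rises to a double bond. In the reactant, C2 and C3 are linked through two methylene groups and an oxygen. The product carries a six-membered carbon ring fused to a five-membered ring that holds the oxygen, and the aldehyde group stays on C5. As drawn, from left to right, this step is an intramolecular Diels-Alder reaction.

The saddle point and the minima on both sides were optimised at B3LYP-D3(BJ)/def2-SVP, and at that saddle point the ring fusion is trans. Every other level here is a single point on those optimised structures. So two questions are open. What does going to each other level do to the barrier? And how high is the barrier at each level?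

The setting, unless another is named: electronic energy, B3LYP-D3(BJ)/def2-SVP, the gas phase, with a barrier measured from the reactant at its lowest located minimum.

Begin with the level that keeps the functional name and takes another basis set. With B3LYP-D3(BJ)/def2-SVP as the reference, B3LYP-D3(BJ)/def2-TZVP//B3LYP-D3(BJ)/def2-SVP gives a barrier, counted from the reactant at its lowest located minimum, that is 1.3 kcal/mol higher, in electronic energy in the gas phase.

Now come three levels that carry one functional name and differ in basis set. With B3LYP-D3(BJ)/def2-SVP as the reference, ωB97X-D/def2-SVP//B3LYP-D3(BJ)/def2-SVP gives a barrier, counted from the reactant at its lowest located minimum, that is 3.8 kcal/mol higher, in electronic energy in the gas phase. Taking the second basis set of the three, with B3LYP-D3(BJ)/def2-SVP as the reference, ωB97X-D/def2-TZVP//B3LYP-D3(BJ)/def2-SVP gives a barrier, counted from the reactant at its lowest located minimum, that is 5.2 kcal/mol higher, in electronic energy in the gas phase. For the third basis set, with B3LYP-D3(BJ)/def2-SVP as the reference, ωB97X-D/6-311+G(d,p)//B3LYP-D3(BJ)/def2-SVP gives a barrier, counted from the reactant at its lowest located minimum, that is 4.6 kcal/mol higher, in electronic energy in the gas phase.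

One further functional name remains. With B3LYP-D3(BJ)/def2-SVP as the reference, M06-2X/def2-TZVP//B3LYP-D3(BJ)/def2-SVP gives a barrier, counted from the reactant at its lowest located minimum, that is 4.4 kcal/mol higher, in electronic energy in the gas phase.

How high, then, is the barrier itself? The reference calculation gives a barrier that comes to 17.4 kcal/mol above the reactant at its lowest located minimum, in electronic energy at B3LYP-D3(BJ)/def2-SVP in the gas phase. Next comes a barrier that comes to 18.7 kcal/mol above the reactant at its lowest located minimum, in electronic energy at B3LYP-D3(BJ)/def2-TZVP//B3LYP-D3(BJ)/def2-SVP in the gas phase. The first of the three levels with the shared functional name has a barrier that comes to 21.2 kcal/mol above the reactant at its lowest located minimum, in electronic energy at ωB97X-D/def2-SVP//B3LYP-D3(BJ)/def2-SVP in the gas phase. The second has a barrier that comes to 22.6 kcal/mol above the reactant at its lowest located minimum, in electronic energy at ωB97X-D/def2-TZVP//B3LYP-D3(BJ)/def2-SVP in the gas phase. The third has a barrier that comes to 22.0 kcal/mol above the reactant at its lowest located minimum, in electronic energy at ωB97X-D/6-311+G(d,p)//B3LYP-D3(BJ)/def2-SVP in the gas phase. The last level in this round has a barrier that comes to 21.8 kcal/mol above the reactant at its lowest located minimum, in electronic energy at M06-2X/def2-TZVP//B3LYP-D3(BJ)/def2-SVP in the gas phase.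

What about the step as a whole, from one end to the other? The reference calculation has a reaction energy of -40.2 kcal/mol between the reactant and the product, each at its lowest located minimum, in electronic energy at B3LYP-D3(BJ)/def2-SVP in the gas phase. Beside it stands a reaction energy of -35.4 kcal/mol between the reactant and the product, each at its lowest located minimum, in electronic energy at B3LYP-D3(BJ)/def2-TZVP//B3LYP-D3(BJ)/def2-SVP in the gas phase. The three levels with the shared functional name begin with a reaction energy of -48.1 kcal/mol between the reactant and the product, each at its lowest located minimum, in electronic energy at ωB97X-D/def2-SVP//B3LYP-D3(BJ)/def2-SVP in the gas phase. Then comes a reaction energy of -43.4 kcal/mol between the reactant and the product, each at its lowest located minimum, in electronic energy at ωB97X-D/def2-TZVP//B3LYP-D3(BJ)/def2-SVP in the gas phase. The third of them has a reaction energy of -44.2 kcal/mol between the reactant and the product, each at its lowest located minimum, in electronic energy at ωB97X-D/6-311+G(d,p)//B3LYP-D3(BJ)/def2-SVP in the gas phase. The round closes with a reaction energy of -40.3 kcal/mol between the reactant and the product, each at its lowest located minimum, in electronic energy at M06-2X/def2-TZVP//B3LYP-D3(BJ)/def2-SVP in the gas phase.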